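The step is drawn as `Clc1[c:2]c(cc(Cl)c1N)N(C[CH:6]=[CH2:8])C(=O)N(Cc1ccccc1)CCCC>>C(CCC)N(C(N1C[CH:6][CH2:8][c:2]2c(Cl)c(N)c(cc21)Cl)=O)Cc1ccccc1`. In these structures C2 is the radical centre of the aromatic ring; one of its ring neighbours carries chlorine, and the other carries the urea nitrogen. That same nitrogen bears the allyl group, and C8 is the terminal carbon of its double bond. The drawing shows a six-membered ring closure by an aryl radical onto an allyl group. One bond forms, C8-C2, and C8-C6 turns into a single bond. In the product the radical centre sits on C6.

From the structures, the forecaster reasoned that an aryl radical would be very reactive and that trading a pi bond for a strong aryl-alkyl bond would release much energy. It expected an early transition state with a small intrinsic barrier. The forecaster thought that the tether would raise the cost somewhat, and it expected the tether to tighten the transition state slightly. The two effects of the neighbouring chlorine should roughly cancel.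

The optimised transition state has a C8-C2 length of 2.34 Å at the transition state. The guess of 2.32 Å for C8-C2 was 0.02 Å too short. For the double bond of the allyl group, the reactant has a C8-C6 distance of 1.32 Å at the reactant end, and the transition state has a C8-C6 distance of 1.35 Å in the transition state. The product has C8-C2 of length 1.51 Å at the product end of the path, beside C8-C6 of length 1.50 Å at the product end of the path.

How large is the barrier? Both geometries and energies were produced by the neural network potential OrbMol v2. As for the energies, barriers count from the minimum on the reactant side, as gas-phase electronic energy. The calculation yields a 5.8 kcal/mol barrier for this step. The blind forecast of 7.0 kcal/mol for the barrier lay 1.2 kcal/mol too high. The step as a whole comes with a reaction energy of -36.8 kcal/mol from one end of the path to the other. The path started from a single initial conformer. The potential was trained to match ωB97M-V/def2-TZVPD.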